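What could the forecaster see? The drawn structures, the list of bonds that change, the method and the medium. What not? Any number from the calculation. I keep that line in mind.

I read the structures myself. The reactant is `[H]/N=[C:6]([C:8](N)=O)/[C:3](O)=[CH:4]/N`. The product is `N=[C:6]=[C:3](O)[CH:4](N)[C:8](N)=O`. C8 is the carbon of the amide group. In the reactant it hangs on C6, the imine carbon. In the product it hangs on C4, the carbon that bears the amino group. So C8-C6 breaks and C8-C4 forms. C3 stands between C6 and C4 and carries the hydroxyl group. C3-C4 drops to a single bond. C3-C6 rises to a double bond. The reacting atoms C8, C6, C3 and C4 make a ring of four atoms at the saddle point. One molecule on each side. Good.

Now the forecast. The forecaster reasoned that the amide carbon could carry some negative charge as it shifts. It thought that this polarisation should help. The forecaster judged that the geometry would be poor, with C8 partly bonded to two carbons that are not neighbours. It reasoned that a shift of this kind should be disfavoured by symmetry. The forecaster held that the product would lie above the reactant. From these points it expected a high barrier. For the lengths, the forecaster expected the breaking bond to be long already and guessed the forming one slightly longer. It pictured C8 roughly equidistant from both carbons. The forecaster concluded that the transition state should be called central.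

I turn to the geometry. The calculation gives lengths of 2.09 Å for C8-C4 and 2.08 Å for C8-C6 at the transition state. I put the two side by side: C8-C4 at the transition state, 2.09 Å, and C8-C6, 2.08 Å, are about the same.

Next, how much bonding is left. A definition comes with that: by bond order is meant the Wiberg bond order in the IAO basis, by charge the IAO charge, at B3LYP-D3(BJ)/def2-SVP on the data set's geometries. The calculation gives a C8-C4 bond order of 0.37 at the transition state and a C8-C6 bond order of 0.34. On how far each has come: C8-C4 stands at 40% of its change in bond order, and C8-C6 stands at 63% of its change in bond order. For the pair, on average the two forming and breaking bonds stand at 52% of their change in bond order. The backbone shows a C3-C6 bond order of 1.49 and a C3-C4 bond order of 1.14. The calculation also gives a synchronicity of 0.78 at the transition state. For the migrating carbon it gives a charge of 0.31 e on C8 at the transition state. That is positive, so the guess of some negative charge on this carbon does not hold for its net charge.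

Now the energies. The convention is this: barriers are counted from the reactant as the data set optimised it on its own; unless something else is named they are given in electronic energy, in the gas phase, at B3LYP-D3/TZVP. The energies are the RGD1 data set's own, at B3LYP-D3/TZVP; the set assigned the saddle point to this reaction with a trained classifier and reports no path followed from it at a DFT level; bond orders and charges are ours, at B3LYP-D3(BJ)/def2-SVP on the data set's geometries. The calculation gives a barrier of 76.7 kcal/mol in electronic energy at B3LYP-D3/TZVP in the gas phase (above the reactant as the data set optimised it on its own). Between the two sides it gives a reaction energy of 23.5 kcal/mol in electronic energy at B3LYP-D3/TZVP in the gas phase (between the molecules of the two sides, each as the data set optimised it on its own). For the way back it gives a 53.1 kcal/mol reverse barrier in electronic energy at B3LYP-D3/TZVP in the gas phase (above the product as the data set optimised it on its own).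

I go through the guesses one at a time. On the forming bond: the blind forecast of 2.10 Å for C8-C4 at the transition state came out 0.01 Å too long, which counts as a hit. On the breaking bond: the forecast of 2.00 Å for C8-C6 came out 0.08 Å too short, which counts as a hit. On the look of the saddle point: the blind forecast that the transition state would be central holds: the transition state is central. On the height: the blind forecast of 45.0 kcal/mol for the barrier in electronic energy at B3LYP-D3/TZVP in the gas phase (above the reactant as the data set optimised it on its own) came out 31.7 kcal/mol too low.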